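`CC(C)/[CH:5]=[S+:7]/[O-:4].CNC(=O)[CH:9]=[CH2:6]`

The two reactions differ at one position, the group on C9. In the methylcarbamoyl member the alkene is `C=CC(=O)NC`; in the cyclobutyl member it is `C=CC1CCC1`. The other reactant, `CC(C)/[CH:5]=[S+:7]/[O-:4]`, is the same in both, with a formal positive charge on S7 and a formal negative charge on O4. For the methylcarbamoyl member the labelled reaction is `CC(C)/[CH:5]=[S+:7]/[O-:4].CNC(=O)[CH:9]=[CH2:6]>>CNC(=O)[C@@H:9]1[C@@H:5](C(C)C)[S:7][O:4][CH2:6]1`. Two bonds form, C5-C9 and O4-C6. C9-C6 drops to a single bond, and so does C5-S7. A ring of five atoms closes, running through C5, S7, O4, C6 and C9. The varied group stands directly on C9, an atom that gains a bond. In one member the atom attached to C9 is a carbonyl carbon, in the other a carbon of a four-membered ring.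

What does this one exchange do to the barrier, and what does it do to the two new bonds at the transition state? Throughout, barriers are counted from the separated molecules; unless something else is named they are given in electronic energy, in the gas phase, at ωB97M-V/def2-TZVP//B3LYP-D3(BJ)/def2-SVP. In the calculation, from the cyclobutyl member to the methylcarbamoyl member the barrier in electronic energy above the separated molecules at ωB97M-V/def2-TZVP//B3LYP-D3(BJ)/def2-SVP in the gas phase goes down by 4.9 kcal/mol, from 22.2 kcal/mol to 17.3 kcal/mol.

Now the two saddle points. The calculation describes the methylcarbamoyl one as exo, with its amide carbonyl group s-trans to the reacting C9-C6 double bond, and the cyclobutyl one as exo, each with the reacting atoms in a ring of five atoms. For what concerns the bonds, bond orders are Wiberg bond orders in the IAO basis, at B3LYP-D3(BJ)/def2-SVP. Where do the two structures stand on the path? Here the transition state is early in both members.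

The group sits on C9. How far has C5-C9 come in each member, and how evenly do the two new bonds change? On these counts the two members are about the same in the mean share of their change in bond order that the two forming bonds have made, the share of its change in bond order that C5-C9 has made and the synchronicity, all at the transition state.

The remaining new bond is O4-C6, at the carbon neighbouring C9. How far has it come? For this bond, the share of its change in bond order that O4-C6 has made at the transition state of the methylcarbamoyl member, 41%, is larger than that at the transition state of the cyclobutyl member, 35%. And how do the two new bonds stand to each other in the cyclobutyl member? In the optimised structure, at the transition state of the cyclobutyl member, C5-C9 and O4-C6 are about equally far along.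

Where does the step end? Each member ends in its ring, `CNC(=O)[C@H]1COS[C@@H]1C(C)C` and `CC(C)[C@H]1SOC[C@@H]1C1CCC1`, and the reaction energy in electronic energy between the separate, relaxed molecules of the two sides at ωB97M-V/def2-TZVP//B3LYP-D3(BJ)/def2-SVP in the gas phase for the cyclobutyl member, -36.3 kcal/mol, and that for the methylcarbamoyl member, -37.1 kcal/mol, are about the same.

The two transition states have a second pair of energies as well, and there the barrier in electronic energy above the separated molecules at B3LYP-D3(BJ)/def2-SVP in the gas phase for the cyclobutyl member, 11.1 kcal/mol, is higher than that for the methylcarbamoyl member, 5.4 kcal/mol.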